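`O=[S:7]1(=O)[CH2:5][CH:8]=[CH:3][C@H:6]1F>>O=[S:7]=O.F/[CH:6]=[CH:3]\[CH:8]=[CH2:5]`

`O=[S:7]1(=O)[CH2:5][CH:8]=[CH:3][C@H:6]1Br>>O=[S:7]=O.Br/[CH:6]=[CH:3]\[CH:8]=[CH2:5]`

One class holds both reactions shown: taken from left to right as drawn, either one is a cheletropic loss of sulfur dioxide from a 3-sulfolene to a diene.

The fluoro member and the bromo member differ in one group: C6 bears a fluoro group in the one and a bromo group in the other. The left-hand side of each reaction holds one molecule, a five-membered ring of S7, C5, C8, C3 and C6, with two oxygen atoms on S7. The right-hand side holds two molecules: sulfur dioxide, which contains S7, and a diene, an open chain running C5, C8, C3, C6. In both reactions C5-S7 and C6-S7 break. C5-C8 and C3-C6 each rise to a double bond, and C8-C3 drops to a single bond. On the left-hand side the changed group sits on C6, directly on an atom whose bonds change, and bonded to the same carbon as S7. On the right-hand side it sits on C6 at one end of the diene, on an atom of the new C3-C6 double bond.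

At neither level is a structure relaxed again: reactants and products stand as optimised at B3LYP-D3(BJ)/def2-SVP; both reaction energies are defined alike: the difference between the separate, relaxed molecules of the two sides, with the left-hand side subtracted; neither the kind of energy nor the medium changes: each number is an electronic reaction energy in the gas phase; which member has the lower, that is the more negative, reaction energy is said only for differences above 1.0 kcal/mol.

At B3LYP-D3(BJ)/def2-SVP the reaction energy of the fluoro member is -0.7 kcal/mol and that of the bromo member 2.9 kcal/mol; the fluoro member's reaction energy is the lower of the two, by 3.6 kcal/mol.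

At ωB97M-V/def2-TZVP, 10.8 kcal/mol is computed as the reaction energy of the fluoro member, 12.7 kcal/mol as that of the bromo member: a difference of 1.9 kcal/mol, and the fluoro member lies lower.

The difference, the bromo member's reaction energy less the fluoro member's, is itself a reaction energy: that of a formal exchange, the bromo member's reaction run forwards and the fluoro member's run backwards.

Putting ωB97M-V/def2-TZVP in place of B3LYP-D3(BJ)/def2-SVP shifts the fluoro member's reaction energy by +11.5 kcal/mol and the bromo member's by +9.8 kcal/mol; the difference was +3.6 kcal/mol and becomes +1.9 kcal/mol: a change of 1.7 kcal/mol.

From 294 reactions of this class 438 pairs were formed and counted: 0.7 kcal/mol is the median size of a difference's change, 9.0 kcal/mol that of a reaction energy's shift; in eight pairs out of ten the change is 1.4 kcal/mol or less; ranking is possible at B3LYP-D3(BJ)/def2-SVP for 330 pairs: at ωB97M-V/def2-TZVP the ranking comes out the same in 295, opposite in none, too close to call in 35; this pair is one of the pairs counted for the class.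

In the case of one more pair from this class, the difference at ωB97M-V/def2-TZVP can be put equal to the one at B3LYP-D3(BJ)/def2-SVP, a rule that is off by 1.4 kcal/mol or less eight times out of ten; in 295 of the 330 ranked pairs the lower member stays the same; for a single reaction energy the median shift is 9.0 kcal/mol: at least twice a difference's 0.7 kcal/mol; the accuracy of either level is not what these counts test.

This pair's own difference changes by 1.7 kcal/mol between the two settings, outside the rule's 1.4 kcal/mol; the fluoro member stays the lower member, at B3LYP-D3(BJ)/def2-SVP and at ωB97M-V/def2-TZVP.

How often such an estimate holds was counted on some computed cases of the class; for further cases it may hold less often.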